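`Cl[C:1]#[N+:9][O-:6].CC(C)/[CH:3]=[CH:5]/[N+](=O)[O-]>>CC(C)[C@H:3]1[O:6][N:9]=[C:1](Cl)[C@@H:5]1[N+](=O)[O-]`

`Cl[C:1]#[N+:9][O-:6].CC/[CH:3]=[CH:5]/[N+](=O)[O-]>>CC[C@H:3]1[O:6][N:9]=[C:1](Cl)[C@@H:5]1[N+](=O)[O-]`

Taken from left to right as drawn, each of the two reactions is a 1,3-dipolar cycloaddition of a nitrile oxide to an alkene.

The isopropyl member and the ethyl member start from the same nitrile oxide: O6 sits on N9, N9 is triple-bonded to C1, and C1 carries chlorine. In each case its partner on the left-hand side is an alkene, with C3 double-bonded to C5 and a nitro group on C5. Two molecules go in and one comes out. The right-hand side of each member is a five-membered ring that runs C3, O6, N9, C1, C5 and back to C3. That ring has two bonds that the left-hand side lacks: C1-C5 is a new bond, and O6-C3 is a new bond. No bond drawn on the left is gone from the right, but two of them change: C5-C3 drops to a single bond, and C1-N9, triple on the left, is a double bond on the right. The one group I swap is the one on C3: isopropyl in the isopropyl member, ethyl in the ethyl member. On both sides it sits directly on C3, an atom whose bonds change. On the left that is the alkene carbon without the nitro group; on the right it is the ring carbon bonded to O6.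

A reaction energy is, for both members, the difference between the separate, relaxed molecules of the two sides, left-hand side subtracted from right-hand side; the four numbers rest on the structures optimised at B3LYP-D3(BJ)/def2-SVP, on which the harmonic frequencies are computed at the same level; lower means further towards the negative; at 1.0 kcal/mol or less apart, two reaction energies are too close to call; the reaction energies compared come from the single level B3LYP-D3(BJ)/def2-SVP, for the gas phase; zero-point correction means adding, for each molecule, the energy that its harmonic vibrations keep at absolute zero. In electronic energy the reaction energy of the isopropyl member is -51.2 kcal/mol and that of the ethyl member -50.3 kcal/mol; the two differ by 0.9 kcal/mol: too close to call. Taken in the zero-point-corrected energy, the reaction energy is -47.5 kcal/mol in the isopropyl member's case and -46.4 kcal/mol in the ethyl member's, so that the isopropyl member lies 1.1 kcal/mol lower. The difference, the ethyl member's reaction energy less the isopropyl member's, is what a formal exchange would cost or give: the ethyl member's reaction forwards together with the isopropyl member's backwards. As the kind of energy changes, the isopropyl member's reaction energy shifts by +3.7 kcal/mol, the ethyl member's by +3.9 kcal/mol; the difference was +0.9 kcal/mol and becomes +1.1 kcal/mol: a change of 0.2 kcal/mol. In this class, where 865 pairs of 961 reactions are counted, one reaction energy shifts by 3.8 kcal/mol and a pair's difference by 0.3 kcal/mol (median sizes); in eight pairs out of ten the difference changes by 0.6 kcal/mol at most; a lower member is named in electronic energy in 624 pairs; in the zero-point-corrected energy that member stays lower in 595, gives way in none, and the call is too close in 29; the pairs counted for the class include this pair. For a pair of the class that was not counted, no correction is applied: the difference in electronic energy is taken over in the zero-point-corrected energy, and eight times out of ten that misses by 0.6 kcal/mol or less; of the 624 ranked pairs the ranking survives in 595; one reaction energy alone shifts by 3.8 kcal/mol in the median, at least double the 0.3 kcal/mol of a difference; agreement between the two settings is counted; the accuracy of the harmonic treatment is a separate matter. In this pair the difference changes by 0.2 kcal/mol, within the rule's 0.6 kcal/mol; in electronic energy no lower member can be named, while in the zero-point-corrected energy the isopropyl member lies lower.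

How often such an estimate holds was counted on some computed cases of the class; for further cases it may hold less often.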